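Does the bromine leave nitrogen before the migrating carbon has reached it? Here is the step as drawn: `Fc1ccc([C:7]2([C:4](=[O:6])[N-:8][Br:9])CC2)cc1>>Fc1ccc([C:7]2([N:8]=[C:4]=[O:6])CC2)cc1.[Br-:9]`. As drawn, from left to right, this step is a Hofmann rearrangement of an N-haloamide anion to an isocyanate and a halide ion.

Reading the left side, I take the carbonyl carbon C4 as the hub. It carries the oxygen O6, the nitrogen N8 and the ring carbon C7. Bromine stands on N8, and N8 bears the formal negative charge. The substrate also has a three-membered carbon ring, and one ring carbon holds both the carbonyl group and a fluorinated phenyl group. C7 is that ring carbon. On the right side, C7 is bonded to N8, N8 is double-bonded to C4, and C4 is double-bonded to O6. Bromine is now a separate bromide ion.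

One bond forms, C7-N8. Two bonds break, C7-C4 and N8-Br9. C4-N8 rises to a double bond. The ring and the aryl group come through the step as drawn. That leaves me with practical questions. How far has each of these bonds moved at the transition state? Where is the negative charge by then? What does the step cost, and where does it end?

For what follows, charges are IAO charges and bond orders are Wiberg bond orders in the IAO basis. In the starting anion, the optimised structure has N8-Br9 measuring 1.96 Å at the reactant end of the path and C7-C4 measuring 1.54 Å. The saddle point has a single imaginary frequency of 429i cm-1, and its geometry shows 2.04 Å for C7-N8 and 1.69 Å for C7-C4 and 2.56 Å for N8-Br9 at the transition state. Turning to bond orders, N8-Br9 stands at 65% of its change in bond order. For the two bonds at C7, C7-C4 stands at 35% of its change in bond order, and C7-N8 stands at 27% of its change in bond order.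

Of the two bonds that break, which has gone further? The bond order of N8-Br9 at the transition state, 0.32, is smaller than that of C7-C4, 0.59, and at the transition state, N8-Br9 is further along than C7-C4.

Now the sequence at nitrogen. Along the path N8-Br9 changes before C7-N8, and at the transition state, C7-N8 is less advanced than N8-Br9. Along the path the bonds change in one stage. The three forming and breaking bonds have made 42% of their change in bond order on average at the transition state, and this is a central transition state.

Where has the negative charge gone by this point? The leaving bromine starts with -0.11 e on Br9 at the reactant end of the path and then shows -0.71 e on Br9 at the transition state. The nitrogen starts with -0.57 e on N8 at the reactant end of the path and then shows -0.35 e on N8 at the transition state.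

Now the cost. For the energies, unless the sentence names something else, read every energy as free energy (low modes after Grimme, 1 M) at B3LYP-D3(BJ)/ma-def2-SVP (with p functions on hydrogen) in a conductor-like polarizable continuum model of water and every barrier as measured from the minimum at the reactant end of the path; the geometries were optimised in that medium too. The calculation gives a barrier of 12.0 kcal/mol at B3LYP-D3(BJ)/ma-def2-SVP (with p functions on hydrogen) in a conductor-like polarizable continuum model of water, in free energy (low modes after Grimme, 1 M), above the minimum at the reactant end of the path. The computed step ends with a reaction energy of -43.8 kcal/mol at B3LYP-D3(BJ)/ma-def2-SVP (with p functions on hydrogen) in a conductor-like polarizable continuum model of water, in free energy (low modes after Grimme, 1 M), between the minima at the two ends of the path.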